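`C[Si](C)(C)[N:3]=[N+:2]=[N-:7].Fc1ccccc1[C:9]#[CH:4]`

Bonds to make: N3-C9 and N7-C4, in `C[Si](C)(C)[N:3]=[N+:2]=[N-:7].Fc1ccccc1[C:9]#[CH:4]>>C[Si](C)(C)[n:3]1[n:2][n:7][cH:4][c:9]1-c1ccccc1F`. Nothing breaks as drawn. N3 carries the trimethylsilyl group, C9 carries the fluorophenyl group and C4 carries a hydrogen. So the silylated nitrogen ends up joined to the aryl-bearing carbon, and the terminal nitrogen N7 ends up joined to the carbon with the hydrogen. N3, N2, N7, C4 and C9 make one five-membered ring in the product. As drawn, from left to right, this step is a 1,3-dipolar cycloaddition of an azide to an alkyne.

Note to self: the saddle point and the minima on both sides were optimised at B3LYP-D3(BJ)/def2-SVP, and that is the geometry's own level. Every other level below is a single point on those same structures. At the saddle point the reacting atoms form a ring of five atoms. Open questions for later reading: how high is the barrier at the geometry's own level, how far does the number differ at each other level, and what does the whole step come to in energy?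

Convention for everything below: unless the sentence names something else, read every energy as electronic energy at B3LYP-D3(BJ)/def2-SVP in the gas phase and every barrier as measured from the separated molecules.

Shifts come first. To begin, the basis set alone changes: going from B3LYP-D3(BJ)/def2-SVP to B3LYP-D3(BJ)/6-31G(d)//B3LYP-D3(BJ)/def2-SVP, in electronic energy in the gas phase, lowers the barrier, counted from the separated molecules, by 1.5 kcal/mol. Then the functional changes on the same basis set: going from B3LYP-D3(BJ)/def2-SVP to PBE0-D3(BJ)/def2-SVP//B3LYP-D3(BJ)/def2-SVP, in electronic energy in the gas phase, moves the barrier, counted from the separated molecules, by 0.1 kcal/mol: the two values count as about the same. Next comes a third functional on a basis set of its own: going from B3LYP-D3(BJ)/def2-SVP to ωB97X-D/6-311+G(d,p)//B3LYP-D3(BJ)/def2-SVP, in electronic energy in the gas phase, raises the barrier, counted from the separated molecules, by 6.0 kcal/mol. Last, that same functional on the remaining basis set: going from B3LYP-D3(BJ)/def2-SVP to ωB97X-D/def2-TZVP//B3LYP-D3(BJ)/def2-SVP, in electronic energy in the gas phase, raises the barrier, counted from the separated molecules, by 9.0 kcal/mol.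

Now the barriers themselves, in the same order of levels, with the geometry's own level in front. One set of structures, the saddle point and the minima on both sides as optimised at B3LYP-D3(BJ)/def2-SVP, gives a barrier in electronic energy above the separated molecules in the gas phase of 13.5 kcal/mol at B3LYP-D3(BJ)/def2-SVP, 12.0 kcal/mol at B3LYP-D3(BJ)/6-31G(d), 13.6 kcal/mol at PBE0-D3(BJ)/def2-SVP, 19.5 kcal/mol at ωB97X-D/6-311+G(d,p) and 22.5 kcal/mol at ωB97X-D/def2-TZVP.

Now the other end of the path: the product `C[Si](C)(C)n1nncc1-c1ccccc1F` against the two reactants, `C[Si](C)(C)N=[N+]=[N-]` and `C#Cc1ccccc1F`, as separate molecules. For this step the calculation arrives at a reaction energy of -67.7 kcal/mol at B3LYP-D3(BJ)/def2-SVP in the gas phase, in electronic energy, between the separate, relaxed molecules of the two sides. With the basis set swapped as before, the figure is a reaction energy of -69.8 kcal/mol at B3LYP-D3(BJ)/6-31G(d)//B3LYP-D3(BJ)/def2-SVP in the gas phase, in electronic energy, between the separate, relaxed molecules of the two sides. The second functional on the original basis set gives a reaction energy of -76.0 kcal/mol at PBE0-D3(BJ)/def2-SVP//B3LYP-D3(BJ)/def2-SVP in the gas phase, in electronic energy, between the separate, relaxed molecules of the two sides. The third functional gives a reaction energy of -68.8 kcal/mol at ωB97X-D/6-311+G(d,p)//B3LYP-D3(BJ)/def2-SVP in the gas phase, in electronic energy, between the separate, relaxed molecules of the two sides on its first basis set and a reaction energy of -65.0 kcal/mol at ωB97X-D/def2-TZVP//B3LYP-D3(BJ)/def2-SVP in the gas phase, in electronic energy, between the separate, relaxed molecules of the two sides on its second.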